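`CC(C)/[CH:6]=[S+:7]/[O-:4].C[C:5](C)=[CH:1]OC(F)(F)F`

The task is to say, for the step drawn below, where the transition state lies on the path, how high the barrier is, and what the reaction energy comes to.

The bonds change in a ring of five reacting atoms: C6, S7, O4, C5 and C1. The reaction as drawn is `CC(C)/[CH:6]=[S+:7]/[O-:4].C[C:5](C)=[CH:1]OC(F)(F)F>>CC(C)[C@@H:6]1[S:7][O:4][C:5](C)(C)[C@@H:1]1OC(F)(F)F`. As drawn, from left to right, this step is a 1,3-dipolar cycloaddition of a sulfine (a thiocarbonyl oxide) to an alkene.

The sulfine `CC(C)/[CH:6]=[S+:7]/[O-:4]` carries the isopropyl group on C6. C6 is doubly bonded to S7, which has a formal positive charge, and S7 holds O4, which has a formal negative charge. The alkene `C[C:5](C)=[CH:1]OC(F)(F)F` has two methyl groups on C5 and the trifluoromethoxy group on C1, and C5 is doubly bonded to C1.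

Joining the two ends of the sulfine to the two alkene carbons closes the ring: C6 goes to C1, and O4 goes to C5. Two bonds form, C6-C1 and O4-C5. In the drawing, C6-S7 drops to a single bond and C1-C5 drops to a single bond. S7-O4 is drawn single on both sides.

The product `CC(C)[C@@H:6]1[S:7][O:4][C:5](C)(C)[C@@H:1]1OC(F)(F)F` has a five-membered ring in which S7 is bonded to C6 and O4, O4 to C5, and C1 stands between C5 and C6. The isopropyl group stays on C6, the two methyl groups on C5 and the trifluoromethoxy group on C1. The drawn product carries no formal charges. The path taken here has an endo transition state, with the trifluoromethoxy group as the reference group.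

For the energies, barriers are counted from the complex of the two partners; unless something else is named they are given in electronic energy, in the gas phase, at B3LYP-D3(BJ)/def2-SVP. For the bonds, the bond orders are of Wiberg's kind, in the IAO basis.

Along the path, the atoms to watch are C6 and C1 on one side and O4 and C5 on the other. 2% into the stretch of the path in which the bonds change, the electronic energy at B3LYP-D3(BJ)/def2-SVP in the gas phase stands at 8.5 kcal/mol above the complex of the two partners; C6-C1 is 2.63 Å long (bond order 0.06), O4-C5 is 2.64 Å long (0.05).

Where does the transition state lie? The transition state comes at 43% of the stretch of the path in which the bonds change. Judged by how far the bond changes have come, the transition state is early.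

How high is the barrier? The calculation arrives at a barrier in electronic energy above the complex of the two partners at B3LYP-D3(BJ)/def2-SVP in the gas phase that comes to 17.1 kcal/mol. Beside it stands a barrier in electronic energy above the complex of the two partners at ωB97M-V/def2-TZVP//B3LYP-D3(BJ)/def2-SVP in the gas phase that comes to 23.9 kcal/mol. The path has a single stage.

The bonds to read next are C6-C1 and O4-C5. 96% into the stretch of the path in which the bonds change, the electronic energy at B3LYP-D3(BJ)/def2-SVP in the gas phase stands at 21.8 kcal/mol below the complex of the two partners; C6-C1 is 1.60 Å long (bond order 0.96), O4-C5 is 1.64 Å long (0.82).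

The point at 96% of that stretch is not the path's end: its energy stands 11.3 kcal/mol above the minimum at the product end of the path. The calculation gives a reaction energy in electronic energy between the minima at the two ends of the path at B3LYP-D3(BJ)/def2-SVP in the gas phase that comes to -33.1 kcal/mol. A basis as small as def2-SVP describes oxidised sulfur poorly. With the geometries unchanged, a better level, ωB97M-V/def2-TZVP, gives this step a reaction energy of -29.1 kcal/mol.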